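The forecaster's first thought, looking at `CC(C)(C)OC(=O)[C@@]1(C)CC(=O)O1`, would be that a small lactone ring is about to fall apart into an alkene and carbon dioxide. Let us put the labelled drawing on the board: `CC(C)(C)OC(=O)[C@@:6]1(C)[CH2:4][C:9](=O)[O:1]1>>CC(C)(C)OC(=O)[C:6](C)=[CH2:4].O=[C:9]=[O:1]`. We see a four-membered ring made of O1, C6, C4 and C9. C6 carries a methyl group and the tert-butyl ester group, C4 is a methylene, and C9 is the ring carbonyl carbon. C6-O1 breaks and C4-C9 breaks, and what remains is `C=C(C)C(=O)OC(C)(C)C` beside `O=C=O`.

Now the reasoning of somebody who has only this drawing. The forecaster reasoned that the carbon-oxygen bond is the more polar and the weaker of the two. It reasoned that cleaving this bond would put positive character on C6, and that a quaternary carbon with a methyl group could accept some of it. The carbon-oxygen distance was therefore expected to be the more stretched of the two at the saddle point. The forecaster thought that the ester group on C6 would pull electron density away from that site, so the unevenness should stay moderate and the barrier should come out above that of a plain alkyl-substituted lactone. The forecaster argued that the s-trans arrangement would give the developing alkene scant help from conjugation with the ester carbonyl, but it was mistaken to blame that arrangement, which allows conjugation just as s-cis does. It reasoned that the ring would have to be stretched a good deal before the stability of carbon dioxide could pay anything back. The forecaster pictured both ring bonds as roughly midway through their breaking, so the saddle point should be central.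

We turn to the optimised structures, and we take the geometry before any energy. The ring we start from has C6-O1 at 1.47 Å at the reactant end of the path and C4-C9 at 1.53 Å. The saddle point, which has the tert-butyl ester carbonyl s-trans to the developing alkene and a single imaginary frequency of 791i cm-1, shows C6-O1 at 2.18 Å at the transition state. For this distance, the forecast of 2.12 Å for C6-O1 was 0.06 Å too short, which counts as a hit. Across the ring we find C4-C9 at 1.76 Å. The forecast of 2.00 Å for C4-C9 was 0.24 Å too long.

Lengths tell us where the atoms are; for what is left of each bond we want bond orders. A word on conventions: the bond orders are of Wiberg's kind, in the IAO basis and the charges are IAO charges, at B3LYP-D3(BJ)/def2-SVP. In the calculation the bond order of C4-C9 at the transition state, 0.58, is larger than that of C6-O1, 0.17. Set against the change that each bond has to undergo, C6-O1 has covered 80% of the way to its product bond order at the transition state, while C4-C9 has covered 38% of the way to its product bond order. The breaking is thus more uneven than in the forecaster's picture of both bonds as roughly midway. The motion along the imaginary mode is shared out differently: C4-C9 makes up 72% of the stretching of the two breaking bonds in the imaginary mode. For the pair as a whole, on average the two breaking bonds stand at 59% of their change in bond order at the transition state. As to where that places the saddle point on the path, the blind forecast that the transition state would be central holds: this is a central transition state.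

What remains is the height of the climb. Here too a convention comes before the value: barriers are counted from the minimum at the reactant end of the path; unless something else is named they are given in electronic energy, in the gas phase, at ωB97M-V/def2-TZVP//B3LYP-D3(BJ)/def2-SVP. The products lie at a reaction energy of -13.5 kcal/mol in electronic energy between the minima at the two ends of the path at ωB97M-V/def2-TZVP//B3LYP-D3(BJ)/def2-SVP in the gas phase. Getting out of the ring costs a 41.0 kcal/mol barrier in electronic energy above the minimum at the reactant end of the path at ωB97M-V/def2-TZVP//B3LYP-D3(BJ)/def2-SVP in the gas phase. On that height, the blind forecast of 38.0 kcal/mol for the barrier in electronic energy above the minimum at the reactant end of the path at ωB97M-V/def2-TZVP//B3LYP-D3(BJ)/def2-SVP in the gas phase was 3.0 kcal/mol too low.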